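What happens to the atoms in this step, and how high is its barrier in two kinds of calculation?

Let us take it slowly and look at the groups on and next to the reacting atoms in the step as drawn: `C/[N:2]=[C:3](\C)[CH-:5][N+:4]#[C:7]c1cccc(F)c1>>C[n:2]1[c:3](C)[cH:5][n:4][c:7]1-c1cccc(F)c1`. N2 carries a methyl group and is joined by a double bond to C3. C3 carries a second methyl group and is bonded on its other side to C5. C5 bears one hydrogen and the formal negative charge. Its neighbour N4 bears the formal positive charge and carries no group of its own, and N4 is joined by a triple bond to C7. C7 carries the aryl ring, a phenyl group with fluorine in the meta position. The atoms N2, C3, C5, N4 and C7 therefore stand in an open chain, with a nitrogen bearing a methyl group at one end and a carbon bearing the aryl ring at the other.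

The step drawn here, read from left to right, is a ring closure of a C-imidoyl nitrile ylide to an imidazole.

Now go through the changes bond by bond. The one bond that forms is C7-N2, and it joins the two ends of the chain. No bond breaks as drawn. C5-C3, a single bond in the reactant, rises to a double bond. C3-N2, a double bond in the reactant, drops to a single bond. C7-N4, a triple bond in the reactant, is a double bond in the product when the ring is drawn with alternating bonds. The product is a neutral imidazole with a new five-membered ring. In it, N2 bears its methyl group and is bonded to both C3 and C7, and C7 bears the aryl ring between the two nitrogens.

Gas phase, electronic energies, barriers from the reactant at its lowest located minimum; the geometries come from B3LYP-D3(BJ)/def2-SVP. +0.9 kcal/mol: by so much this step's barrier moves from B3LYP-D3(BJ)/def2-SVP, 1.3 kcal/mol, to ωB97M-V/def2-TZVP, 2.2 kcal/mol. The class's own record, 40 steps computed alike: a median move of -0.5 kcal/mol, eight of ten from -0.9 kcal/mol to +1.0 kcal/mol: this step lies inside that span. A small median move, -0.5 kcal/mol: what counts on a next step of this class computed alike is the allowance, 1.5 kcal/mol around the barrier at B3LYP-D3(BJ)/def2-SVP with the median added: it held in eight of ten or more of these steps. For this step the sum is 0.8 kcal/mol and the barrier at ωB97M-V/def2-TZVP 2.2 kcal/mol: 1.4 kcal/mol apart, within the allowance; without the median added the miss is 0.9 kcal/mol; this step is itself among the 40 steps counted.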